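I start with the drawing: `C[C:4]#[N+:3][S-:7].C[C:2](C)=[CH:5]C=O>>C[C:4]1=[N:3][S:7][C@H:5](C=O)[C:2]1(C)C`. On the left, a methyl group sits on C4, and C4 is joined by a triple bond to N3, which carries a formal plus charge. S7 hangs on N3 and carries a formal minus charge. In the other molecule, C2 bears two methyl groups. C5 bears one hydrogen and the aldehyde group. Now I read off the changes. C4-C2 is a new bond. S7-C5 is a new bond. So the sulfur end goes to the carbon with the aldehyde group, and the nitrile carbon goes to the carbon with the two methyl groups. C2-C5 drops to a single bond. C4-N3 is drawn triple on the left and double on the right. The drawn product has a five-membered ring: C4, N3, S7, C5, C2.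

The step drawn here, read from left to right, is a 1,3-dipolar cycloaddition of a nitrile sulfide to an alkene.

I fix the structures next. The saddle point and the minima on both sides were optimised at B3LYP-D3(BJ)/def2-SVP. Every other level here is a single point on those structures. Two questions are open. How high is the saddle point? How far does that number differ from level to level?

Unless something else is named, an energy here is an electronic energy at B3LYP-D3(BJ)/def2-SVP in the gas phase, and a barrier is counted from the separated molecules. I begin with the level of the optimisation, and the calculation gives a barrier of 5.8 kcal/mol in electronic energy above the separated molecules at B3LYP-D3(BJ)/def2-SVP in the gas phase. The step as a whole carries a reaction energy of -36.3 kcal/mol in electronic energy between the separate, relaxed molecules of the two sides at B3LYP-D3(BJ)/def2-SVP in the gas phase.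

Now I take the next level. What comes out for the saddle point? I get a barrier of 10.6 kcal/mol in electronic energy above the separated molecules at M06-2X/6-311+G(d,p)//B3LYP-D3(BJ)/def2-SVP in the gas phase. For the whole step I write down a reaction energy of -42.5 kcal/mol in electronic energy between the separate, relaxed molecules of the two sides at M06-2X/6-311+G(d,p)//B3LYP-D3(BJ)/def2-SVP in the gas phase. I note the shift: set against B3LYP-D3(BJ)/def2-SVP, M06-2X/6-311+G(d,p)//B3LYP-D3(BJ)/def2-SVP raises the barrier, counted from the separated molecules, by 4.7 kcal/mol, both in electronic energy in the gas phase.

One level remains. I ask the same questions of it. The saddle point now comes with a barrier of 10.5 kcal/mol in electronic energy above the separated molecules at ωB97X-D/def2-SVP//B3LYP-D3(BJ)/def2-SVP in the gas phase. The whole step carries a reaction energy of -43.1 kcal/mol in electronic energy between the separate, relaxed molecules of the two sides at ωB97X-D/def2-SVP//B3LYP-D3(BJ)/def2-SVP in the gas phase. I close with the shift: set against B3LYP-D3(BJ)/def2-SVP, ωB97X-D/def2-SVP//B3LYP-D3(BJ)/def2-SVP raises the barrier, counted from the separated molecules, by 4.7 kcal/mol, both in electronic energy in the gas phase.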